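`O=C1C(C)(C)[C@H](c2ccccc2)[N:6]([C@H](c2ccccc2)C1)CC=C.C(=C)[CH2:4][Br:1]`

Two bonds are on the board, N6-C4 and C4-Br1, and we write them into the step as drawn: `O=C1C(C)(C)[C@H](c2ccccc2)[N:6]([C@H](c2ccccc2)C1)CC=C.C(=C)[CH2:4][Br:1]>>[N+:6]1([C@H](C(C(=O)C[C@H]1c1ccccc1)(C)C)c1ccccc1)(CC=C)[CH2:4]C=C.[Br-:1]`. N6-C4 forms and C4-Br1 breaks. What happens here is a substitution of halide by a tertiary amine.

Let us read the structures. In the substrate, N6 is a ring nitrogen that bears an allyl group, and its two ring carbon neighbours each carry a phenyl group. In the allyl bromide, C4 is the methylene carbon that bears Br1. In the product, N6 carries two allyl groups and a formal positive charge, and Br1 stands alone as bromide.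

How high is the saddle point between these two sides? Does that height stay one number when we change the kind of energy? And from where do we count it, given that two molecules come in? We take these one at a time.

Let us fix our terms: barriers count from the separated molecules, in gas-phase electronic energy, unless noted. The energies and coordinates were taken from OrbMol v2, which is a neural network potential. Our step has a barrier of 34.4 kcal/mol above the separated molecules, in electronic energy. One starting conformer lies behind the barrier.

Now we go to free energy. The treatment of low modes after Grimme places each vibration's entropy between that of a harmonic oscillator and that of a free rotor, the softer vibrations lying closer to the rotor, while zero-point energy and enthalpy stay harmonic. The barrier counted from the separated molecules climbs by 16.2 kcal/mol when free energy (Grimme's treatment of low modes, 298 K, 1 atm) replaces electronic energy. The step then has a barrier of 50.6 kcal/mol above the separate molecules, in free energy.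

Next comes the question of the zero. Two molecules come together here, so the count can begin from them apart or from the pair they form. Our step also has a barrier of 40.4 kcal/mol above the complex of both partners, in electronic energy. From the partners' complex the electronic barrier is 6.0 kcal/mol higher than from the separated molecules. In free energy, the same saddle point has a barrier of 43.2 kcal/mol above the partners' complex, in free energy. The potential stands in for ωB97M-V with def2-TZVPD.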